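Look at what sits on the reacting atoms in this reaction: `C1CC[CH:2]=[N+:6]([O-:7])C1.FC(F)(F)[N:8]=[CH2:1]>>FC(F)(F)[N:8]1[O:7][N:6]2CCCC[C@H:2]2[CH2:1]1`. The trifluoromethyl group stands on N8, the imine's nitrogen, and C1 at the other end of that double bond is a methylene end. In the other partner, N6 carries a formal plus charge and O7, bonded to it, a formal minus charge. C2 bears one hydrogen, and both C2 and N6 belong to a six-membered ring.

What has to happen? C2-C1 forms and O7-N8 forms. C2-N6 drops to a single bond, and so does C1-N8. As drawn, from left to right, this step is a 1,3-dipolar cycloaddition of a nitrone to an imine. This way round is one of two ways in which these two partners could add; calculation alone does not settle which way such partners take in an experiment.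

The saddle point and the minima on both sides were optimised at B3LYP-D3(BJ)/def2-SVP, and every other level you meet today is a single point on those geometries. At the saddle point the reacting atoms form a ring of five atoms, in the endo arrangement. So here are your open questions: how high is the barrier at each level, and how far apart do the levels put it?

Unless something else is named, an energy here is an electronic energy at B3LYP-D3(BJ)/def2-SVP in the gas phase and a barrier is counted from the separated molecules. Start with the level of the geometry: the calculation gives a barrier of 5.9 kcal/mol at B3LYP-D3(BJ)/def2-SVP in the gas phase, in electronic energy, above the separated molecules. And with another basis set? There you find a barrier of 12.7 kcal/mol at B3LYP-D3(BJ)/def2-TZVP//B3LYP-D3(BJ)/def2-SVP in the gas phase, in electronic energy, above the separated molecules. Now take another functional as well, and the step shows a barrier of 15.0 kcal/mol at M06-2X/def2-TZVP//B3LYP-D3(BJ)/def2-SVP in the gas phase, in electronic energy, above the separated molecules.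

Now the reaction energies. What separates the two sides of the step? The level of the geometry has a reaction energy of -0.7 kcal/mol at B3LYP-D3(BJ)/def2-SVP in the gas phase, in electronic energy, between the separate, relaxed molecules of the two sides. With the other basis set, you read a reaction energy of 7.3 kcal/mol at B3LYP-D3(BJ)/def2-TZVP//B3LYP-D3(BJ)/def2-SVP in the gas phase, in electronic energy, between the separate, relaxed molecules of the two sides. The other functional brings a reaction energy of -0.4 kcal/mol at M06-2X/def2-TZVP//B3LYP-D3(BJ)/def2-SVP in the gas phase, in electronic energy, between the separate, relaxed molecules of the two sides.

Back to the barrier, then: what is the shift against the level of the geometry? Take the levels in the same order. For the first of the two, in electronic energy in the gas phase, the change from B3LYP-D3(BJ)/def2-SVP to B3LYP-D3(BJ)/def2-TZVP//B3LYP-D3(BJ)/def2-SVP raises the barrier, counted from the separated molecules, by 6.8 kcal/mol. For the second, in electronic energy in the gas phase, the change from B3LYP-D3(BJ)/def2-SVP to M06-2X/def2-TZVP//B3LYP-D3(BJ)/def2-SVP raises the barrier, counted from the separated molecules, by 9.1 kcal/mol.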